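In the reaction as drawn, `Clc1cccc(-c2cccc[n:8]2)c1.C[C:1](=[O:7])[O:2][OH:3]>>Clc1cccc(-c2cccc[n+:8]2[O-:3])c1.C[C:1]([OH:7])=[O:2]`, the pyridine nitrogen N8 stands in a six-membered ring between two carbons: one bears a hydrogen, the other a chlorophenyl group whose chlorine stands meta to the bond joining the two rings. The step drawn here, read from left to right, is an oxidation of a pyridine at nitrogen to its N-oxide by a peracid. N8 carries no formal charge and, as drawn, no bond to any atom outside the ring. The second molecule is peracetic acid, in which C1 bears a methyl group, a double bond to O7 and a single bond to O2. From O2 the chain runs on through a peroxide single bond to O3, and O3 ends in H3. O7 stands three bonds away from O3 along the path through O2 and C1. Two bonds form and two break between these atoms. N8-O3 forms and O3-O2 breaks, so O3 leaves the peroxide chain and ends up on the ring nitrogen. O3-H3 breaks and H3-O7 forms, which places H3 on the carbonyl oxygen of the acid. Around C1, C1-O7 drops to a single bond and O2-C1 rises to a double bond, which turns the peracid fragment into acetic acid, with O7 as its hydroxyl oxygen and O2 as its carbonyl oxygen. New in the other product is the nitrogen-oxygen bond: N8 bears O3 and a formal positive charge, and O3, bound to N8 alone, bears a formal negative charge. The two barriers are taken from the separated molecules; one level serves throughout, B3LYP-D3(BJ)/def2-SVP, for geometries and harmonic frequencies too; free energies are for ideal gases at 1 atm each, 298.15 K; in this class two molecules meet at the saddle point. The Gibbs free energy of activation is the electronic barrier plus the changes in zero-point energy and thermal enthalpy, plus the entropy term, which is minus the temperature times the change in entropy. For this step the calculation gives 11.0 kcal/mol in electronic energy and 23.9 kcal/mol in free energy: its correction is +12.9 kcal/mol. By itself the entropy term is +13.2 kcal/mol: two molecules that moved freely are one unit at the saddle point, and that motion is now vibration. Counted over 58 of the class's steps, the correction has a median of +10.2 kcal/mol; the middle four fifths reach from +9.7 kcal/mol to +12.4 kcal/mol; the step told here lies over that range. The electronic barrier of a further step, raised by 10.2 kcal/mol, estimates the barrier in free energy; the margin, 2.2 kcal/mol, was enough for at least four in five counted steps. On this step the rule predicts 21.2 kcal/mol, the calculation finds 23.9 kcal/mol, 2.7 kcal/mol away, outside the margin. On the same geometries the more reliable ωB97M-V/def2-TZVP gives this step an electronic barrier of 22.9 kcal/mol.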